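`O=[c:7]1[o:4][c:1](-c2ccc(C3CCCC3)o2)[n:3][s:9]1>>O=[C:7]=[O:4].c1cc([C:1]#[N+:3][S-:9])oc1C1CCCC1`

`O=[c:7]1[o:4][c:1](-c2ccc(-c3cc(F)cc(F)c3)o2)[n:3][s:9]1>>O=[C:7]=[O:4].Fc1cc(F)cc(-c2ccc([C:1]#[N+:3][S-:9])o2)c1`

Each of the two reactions drawn here, read from left to right, is a loss of carbon dioxide from a 1,3,4-oxathiazol-2-one to a nitrile sulfide.

What stays the same in both reactions is the reacting ring and the furan ring attached to it. Each reactant holds a five-membered heterocycle of one sulfur, one nitrogen, one oxygen and two carbon atoms, with a carbonyl oxygen outside that ring. Around the ring, C7, which bears the carbonyl oxygen, is bonded to O4, O4 to C1, C1 to N3, N3 to S9, and S9 back to C7. In both the cyclopentyl member and the 3,5-difluorophenyl member, two ring bonds break, C1-O4 and S9-C7, and no bond forms between atoms that were apart in the reactant. The part of the ring holding C7 and O4 leaves as carbon dioxide, in which C7-O4 is drawn as a double bond. The other product holds C1, N3 and S9 in a chain, drawn with a triple bond C1-N3, a positive charge on N3 and a negative charge on S9. C1 carries the furan ring through one of the two carbons flanking the furan oxygen. The one group that is changed stands on the other of those two carbons: a cyclopentyl group in the cyclopentyl member, a 3,5-difluorophenyl group in the 3,5-difluorophenyl member. This group sits further off: the furan ring separates it from C1.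

Two barriers that lie 1.0 kcal/mol or less apart count as too close to call; both kinds of energy are computed on one set of geometries, optimised at B3LYP-D3(BJ)/def2-SVP, with the harmonic frequencies from there; the level and the medium stay the same throughout: B3LYP-D3(BJ)/def2-SVP, in the gas phase; the two barriers have the same kind of zero: the reactant at its lowest located minimum; a zero-point-corrected energy holds the electronic energy and the zero-point energy of the harmonic vibrations.

For the cyclopentyl member the barrier in electronic energy is 34.3 kcal/mol, for the 3,5-difluorophenyl member it is 35.4 kcal/mol, a gap of 1.1 kcal/mol with the cyclopentyl member as the lower.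

In the zero-point-corrected energy, the cyclopentyl member has a barrier of 32.3 kcal/mol and the 3,5-difluorophenyl member one of 33.3 kcal/mol, a gap of 1.0 kcal/mol: too close to call.

The change from electronic energy to the zero-point-corrected energy moves the cyclopentyl member's barrier by -2.0 kcal/mol and the 3,5-difluorophenyl member's by -2.1 kcal/mol; the 3,5-difluorophenyl member's barrier less the cyclopentyl member's makes a gap of +1.1 kcal/mol before the change and of +1.0 kcal/mol after, a move of 0.1 kcal/mol.

Over 189 counted pairs, made of 157 reactions of this class, 2.1 kcal/mol is the median size of a barrier's move and 0.1 kcal/mol that of a gap's; eight of ten gaps move by 0.1 kcal/mol or less; counted over the 73 pairs whose gap is called in electronic energy: the same order in the zero-point-corrected energy in 69, the other order in none, too close to call in 4; the count takes in this pair too.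

When a further pair of the class is taken up, the estimate of the gap in the zero-point-corrected energy is the gap in electronic energy, to within 0.1 kcal/mol in eight cases of ten; a barrier by itself moves by 2.1 kcal/mol in the median, at least twice as far as a gap (0.1 kcal/mol); these numbers are on the change of the kind of energy alone, not on how true the harmonic treatment is.

With 0.1 kcal/mol, the move of this pair's gap lies within the allowance of 0.1 kcal/mol; and the order that is called in electronic energy cannot be called in the zero-point-corrected energy.

How often such an estimate holds was counted on some computed cases of the class; for further cases it may hold less often.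

Outside that comparison, on the same geometries, the more reliable ωB97M-V/def2-TZVP gives electronic barriers of 41.0 kcal/mol for the cyclopentyl member and 43.9 kcal/mol for the 3,5-difluorophenyl member. With zero-point energy, by the same corrections as above, they become 39.0 kcal/mol for the cyclopentyl member and 41.8 kcal/mol for the 3,5-difluorophenyl member, so there the cyclopentyl member has the lower barrier.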